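The bonds to make and break are read from `COC(=O)[c:6]1nc[cH:2][n:7][n:1]1.CS[C:5]#[CH:8]>>COC(=O)[c:6]1nc[cH:2][c:5](SC)[cH:8]1.[N:7]#[N:1]`: C6-C8 and C2-C5 form, while C6-N1 and N7-C2 break. As drawn, from left to right, this step is a Diels-Alder reaction of a triazine or pyridazine with an alkyne in which dinitrogen leaves in the same kinetic step. From the saddle point the path followed at this level leads down to the aromatic ring and dinitrogen and passes the bicyclic adduct's geometry without stopping at a minimum. One reactant is a triazine, a six-membered ring that holds three nitrogen atoms: N1 and N7 are neighbours, and the third nitrogen stands between C6 and an unlabelled ring carbon. C6 is bonded to N1 and carries a methyl ester group, while C2 is bonded to N7 and carries one hydrogen. C6 and C2 stand opposite each other in this ring, with two ring atoms on either side. The other reactant is a terminal alkyne: C8 carries one hydrogen, and C5 carries a sulfur atom that bears a methyl group. N1 and N7 leave the ring as dinitrogen, in which they share a triple bond. The triple bond between C5 and C8 becomes a ring bond of the product. That product is a pyridine in which C8 stands between C6 and C5, and C5 between C8 and C2; the ester group is on C6, next to the ring nitrogen, and the methylthio group is on C5. As its zero a barrier has the separated molecules; every structure stays as optimised in the gas phase; a solvent model changes the energy alone; barriers are told in electronic energy, at B3LYP-D3(BJ)/def2-SVP. This step's barrier stands at 19.4 kcal/mol in a conductor-like polarizable continuum model of acetonitrile and at 20.2 kcal/mol in the SMD (solvation model based on density) continuum model of acetonitrile: the change of model shifts the barrier by +0.8 kcal/mol. In the class as counted, 208 steps, the shift of the barrier has +0.9 kcal/mol as its median and +0.4 kcal/mol to +1.4 kcal/mol as the span of eight in ten; this step belongs to those counted and lies within that span. For a further step that belongs to this class, the barrier in the conductor-like model of acetonitrile plus 0.9 kcal/mol serves as the estimate of the one in the SMD model of acetonitrile, the margin being 0.5 kcal/mol, the farthest that the span runs from its median; no error of a continuum model is in that margin, only the spread of the shift; with 0.5 kcal/mol of margin on 0.9 kcal/mol, eight cases of ten share the sign of the shift, while its size runs from +0.4 kcal/mol to +1.4 kcal/mol. Worked through for this step, 19.4 kcal/mol plus 0.9 kcal/mol equals 20.3 kcal/mol, while the SMD model of acetonitrile gives 20.2 kcal/mol, and that leaves 0.1 kcal/mol, inside the margin; the barrier in the conductor-like model of acetonitrile, left as it is, lies 0.8 kcal/mol from the value computed in the SMD model of acetonitrile.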